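Look at the board before anything else. One molecule is `[CH:3]#[N+:4][NH-:6]`, a chain of three atoms: C3 at one end carries a hydrogen, N4 in the middle carries a formal positive charge, and N6 at the other end carries a hydrogen and a formal negative charge. The other molecule is `C[C:1](C)=[CH:8]C(=O)C(F)(F)F`, an alkene with two different ends: C1 carries two methyl groups, and C8 carries one hydrogen and the trifluoroacetyl group.

What can these two do? Each end of the chain can bond to one end of the double bond, so a five-membered ring closes, and you can see that it may close in two ways. Take the path named trifluoroacetyl-bearing carbon at carbon: C3-C8 forms and N6-C1 forms, as drawn in `[CH:3]#[N+:4][NH-:6].C[C:1](C)=[CH:8]C(=O)C(F)(F)F>>C[C:1]1(C)[NH:6][N:4]=[CH:3][C@@H:8]1C(=O)C(F)(F)F`. Its product, `C[C:1]1(C)[NH:6][N:4]=[CH:3][C@@H:8]1C(=O)C(F)(F)F`, has the trifluoroacetyl-bearing carbon C8 bonded to C3. Now take the path named trifluoroacetyl-bearing carbon at nitrogen: C3-C1 forms and N6-C8 forms, as drawn in `[CH:3]#[N+:4][NH-:6].C[C:1](C)=[CH:8]C(=O)C(F)(F)F>>C[C:1]1(C)[CH:3]=[N:4][NH:6][C@@H:8]1C(=O)C(F)(F)F`. Its product, `C[C:1]1(C)[CH:3]=[N:4][NH:6][C@@H:8]1C(=O)C(F)(F)F`, has C8 bonded to N6, and C1 with its two methyl groups is bonded to C3. On both paths the double bond between C1 and C8 drops to a single bond, and the triple bond between C3 and N4 drops to a double bond.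

Which path would you bet on from the drawing alone? The forecaster reasoned that the trifluoroacetyl group would drain the alkene and make it a good acceptor. It thought that the vacant orbital of the alkene would have its largest lobe on C1. The forecaster expected the filled orbital of the chain to have its largest lobe on C3. Matching those lobes should send C3 to C1 and N6 to C8. The forecaster judged that the two methyl groups on C1 would erode that preference only in part. The forecaster expected that the trifluoroacetyl-bearing carbon at nitrogen path would have the lower barrier.

Unless something else is named, barriers are counted from the separated molecules and given in electronic energy, in the gas phase, at ωB97M-V/def2-TZVP//B3LYP-D3(BJ)/def2-SVP. The blind forecast that the trifluoroacetyl-bearing carbon at nitrogen path would have the lower barrier does not hold: the barrier in electronic energy above the separated molecules at ωB97M-V/def2-TZVP//B3LYP-D3(BJ)/def2-SVP in the gas phase on the trifluoroacetyl-bearing carbon at nitrogen path, 4.9 kcal/mol, and that on the trifluoroacetyl-bearing carbon at carbon path, 4.3 kcal/mol, are about the same.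

How far apart are the two barriers? The barrier in electronic energy above the separated molecules at ωB97M-V/def2-TZVP//B3LYP-D3(BJ)/def2-SVP in the gas phase of the trifluoroacetyl-bearing carbon at carbon path and that of the trifluoroacetyl-bearing carbon at nitrogen path lie 0.6 kcal/mol apart, which counts as about the same. The trifluoroacetyl-bearing carbon at carbon path and the trifluoroacetyl-bearing carbon at nitrogen path lie too close to name a winner.

Now, what do the two transition states look like? In each one the reacting atoms form a ring of five atoms, and the carbonyl group on C8 is s-cis. A word on terms: bond orders are Wiberg bond orders in the IAO basis and charges are IAO charges, at B3LYP-D3(BJ)/def2-SVP. Where on the path do the saddle points stand? The transition state is early in both paths. Do the paths part in overall progress? The two paths are about the same in the mean share of their change in bond order that the two forming bonds have made and the charge on C3, all at the transition state.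

Next, look at how evenly the two forming bonds share the work on each path: the synchronicity at the transition state of the trifluoroacetyl-bearing carbon at nitrogen path, 0.61, is smaller than that at the transition state of the trifluoroacetyl-bearing carbon at carbon path, 0.81. Which forming bond stands out on the trifluoroacetyl-bearing carbon at nitrogen path? At the transition state of the trifluoroacetyl-bearing carbon at nitrogen path, C3-C1 is further along than N6-C8.

Now the charge on the end of the chain: the charge on N6 at the transition state of the trifluoroacetyl-bearing carbon at nitrogen path, -0.32 e, is more positive than that at the transition state of the trifluoroacetyl-bearing carbon at carbon path, -0.35 e. Turn to the two alkene carbons. The trifluoroacetyl-bearing carbon at carbon path has 0.11 e on C1 at the transition state of the trifluoroacetyl-bearing carbon at carbon path and -0.25 e on C8. The trifluoroacetyl-bearing carbon at nitrogen path has 0.09 e on C1 at the transition state of the trifluoroacetyl-bearing carbon at nitrogen path and -0.24 e on C8.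

What about the far end of each path, the two products? The reaction energy in electronic energy between the separate, relaxed molecules of the two sides at ωB97M-V/def2-TZVP//B3LYP-D3(BJ)/def2-SVP in the gas phase on the trifluoroacetyl-bearing carbon at carbon path, -63.0 kcal/mol, is lower than that on the trifluoroacetyl-bearing carbon at nitrogen path, -61.0 kcal/mol. Finally, set the two barriers side by side once more: the barrier in electronic energy above the separated molecules at B3LYP-D3(BJ)/def2-SVP in the gas phase on the trifluoroacetyl-bearing carbon at nitrogen path, 0.1 kcal/mol, and that on the trifluoroacetyl-bearing carbon at carbon path, 0.8 kcal/mol, are about the same.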